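In the step `C[C:1]1=[N:3][CH:6](C)OC[C:5]1=[CH2:8]>>C[C:1]1=[C:5]([CH3:8])CO[C:6](C)=[N:3]1`, C8-H6 has to form and C6-H6 has to break. The hydrogen H6 starts on C6, the ring carbon that also carries a methyl group and stands between N3 and the ring oxygen. It ends on C8, the exocyclic methylene carbon attached to C5, which thereby becomes a methyl group. The reactant `[CH2:8]=[C:5]1CO[CH:6](C)[N:3]=[C:1]1C` is a six-membered ring made up of C1, N3, C6, the oxygen, a methylene carbon and C5.

Four further bonds change their order in the same step. C6-N3 rises to a double bond, and C1-N3 drops to a single bond. C1-C5 rises to a double bond, and C8-C5 drops to a single bond. The ring stays six-membered in the product `C[C:6]1=[N:3][C:1](C)=[C:5]([CH3:8])CO1`, which has its two double bonds at C6-N3 and C1-C5 and methyl groups on C1, C5 and C6. The reacting atoms H6, C8, C5, C1, N3 and C6 form a ring of six atoms at the transition state.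

The drawings fix the bonds at the two ends of the step, and they carry no height and no position for anything between those ends. Three questions therefore stay open. Where along the path does the transition state lie? Do C8-H6 and C6-H6 change together or one after the other? And how high is the barrier? The discussion here stays with H6 and its two carbons, and the four other bonds are left aside.

Two conventions come in at this point. Unless something else is named, an energy here is an electronic energy at B3LYP-D3(BJ)/def2-SVP in the gas phase, and a barrier is counted from the minimum at the reactant end of the path. Bond orders are Wiberg bond orders in the IAO basis and charges are IAO charges.

What there is to look at on the path is H6 and its two carbons, C6 and C8, at the saddle point. 46% into the stretch of the path in which the bonds change, the electronic energy at B3LYP-D3(BJ)/def2-SVP in the gas phase stands at 56.1 kcal/mol above the minimum at the reactant end of the path; C8-H6 is 1.37 Å long (bond order 0.52), C6-H6 is 1.54 Å long (0.38). On the position of this saddle point, the transition state comes at 46% of the stretch of the path in which the bonds change. Judged by how far the bond changes have come, the transition state is central.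

The climb comes out as a barrier in electronic energy above the minimum at the reactant end of the path at B3LYP-D3(BJ)/def2-SVP in the gas phase that comes to 56.1 kcal/mol. Beside it stands a barrier in electronic energy above the minimum at the reactant end of the path at ωB97M-V/def2-TZVP//B3LYP-D3(BJ)/def2-SVP in the gas phase that comes to 59.7 kcal/mol.

The second question concerns the pair of bonds at H6. Here C6-H6 and C8-H6 are about equally far along at the transition state. Taking each bond by itself, C8-H6 is half changed at 44% of the stretch of the path in which the bonds change, and C6-H6 is half changed at 42% of that stretch. As for the profile as a whole, the path has a single stage.

The next thing to look at is the same pair of lengths, near the close of the stretch in which the bonds change. 96% into the stretch of the path in which the bonds change, the electronic energy at B3LYP-D3(BJ)/def2-SVP in the gas phase stands at 44.0 kcal/mol above the minimum at the reactant end of the path; C8-H6 is 1.14 Å long (bond order 0.89), C6-H6 is 2.16 Å long (0.05). At 96% of that stretch the path is not yet at its end: the energy there lies 55.3 kcal/mol above the minimum at the product end of the path. The step comes with a reaction energy of -11.3 kcal/mol in electronic energy between the minima at the two ends of the path at B3LYP-D3(BJ)/def2-SVP in the gas phase.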